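Start with what is drawn: `O=c1o[cH:3][cH:8][cH:6][cH:4]1.CC(=O)/[CH:7]=[CH:2]/C(F)(F)F>>CC(=O)[C@H:7]1[C@@H:4]2C(=O)O[C@@H:3]([CH:8]=[CH:6]2)[C@@H:2]1C(F)(F)F`. On the alkene, C7 carries the acetyl group and C2 carries the trifluoromethyl group. In the pyrone, C3 sits next to the ring oxygen and C4 sits next to the lactone carbonyl carbon. The step drawn here, read from left to right, is a Diels-Alder reaction of a 2-pyrone with an alkene. Two bonds form, C4-C7 and C3-C2. C7-C2 drops to a single bond, and C6-C8 rises to a double bond. At the transition state on this path, the s-cis one, the carbonyl group on C7 has its oxygen on the same side of its bond to C7 as the double bond C7-C2.

From the structures one would expect the acetyl and trifluoromethyl groups to make the alkene very electrophilic, and that should help. The forecaster reasoned that the ring oxygen and the lactone carbonyl pulled density out of the pyrone's carbon chain. It thought the ring would have to give up some cyclic delocalization as it puckered. The forecaster concluded that the barrier would sit above that of an ordinary activated addition without being prohibitive. For the overall energy, two pi bonds becoming two sigma bonds should pay. The forecaster expected the bridged lactone and the lost delocalization to hand back part of that gain. It expected a step downhill, clearly less so than a plain diene and alkene addition.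

For everything that comes next, energies are given in electronic energy at ωB97M-V/def2-TZVP//B3LYP-D3(BJ)/def2-SVP in the gas phase, unless something else is named, and a barrier is counted from the separated molecules. The calculation finds a 16.0 kcal/mol barrier in electronic energy above the separated molecules at ωB97M-V/def2-TZVP//B3LYP-D3(BJ)/def2-SVP in the gas phase. The blind forecast of 24.0 kcal/mol for the barrier in electronic energy above the separated molecules at ωB97M-V/def2-TZVP//B3LYP-D3(BJ)/def2-SVP in the gas phase lies 8.0 kcal/mol over the calculated value.

That figure is the bare electronic energy, and a chemist planning a reaction will want to know what the other kinds of energy make of it. Zero-point energy is the vibrational energy a molecule keeps even at absolute zero. With that term included, the saddle point stands at a 17.4 kcal/mol barrier in electronic energy with zero-point energy above the separated molecules at ωB97M-V/def2-TZVP//B3LYP-D3(BJ)/def2-SVP in the gas phase. Next comes a 16.7 kcal/mol barrier in enthalpy above the separated molecules at ωB97M-V/def2-TZVP//B3LYP-D3(BJ)/def2-SVP in the gas phase. Free energy brings a 31.5 kcal/mol barrier in free energy (harmonic, 1 atm) above the separated molecules at ωB97M-V/def2-TZVP//B3LYP-D3(BJ)/def2-SVP in the gas phase. A different handling of the low modes gives a 32.0 kcal/mol barrier in free energy (low modes after Grimme, 1 atm) above the separated molecules at ωB97M-V/def2-TZVP//B3LYP-D3(BJ)/def2-SVP in the gas phase. Changing the standard state on the harmonic count gives a 29.6 kcal/mol barrier in free energy (harmonic, 1 M) above the separated molecules at ωB97M-V/def2-TZVP//B3LYP-D3(BJ)/def2-SVP in the gas phase. The same change on the other count gives a 30.1 kcal/mol barrier in free energy (low modes after Grimme, 1 M) above the separated molecules at ωB97M-V/def2-TZVP//B3LYP-D3(BJ)/def2-SVP in the gas phase.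

All of these start from the two molecules apart. The other starting point is the minimum that the two partners form at the reactant end of the path. That zero gives a 23.9 kcal/mol barrier in electronic energy above the complex of the two partners at ωB97M-V/def2-TZVP//B3LYP-D3(BJ)/def2-SVP in the gas phase. For the free energy it carries a 25.9 kcal/mol barrier in free energy (low modes after Grimme, 1 M) above the complex of the two partners at ωB97M-V/def2-TZVP//B3LYP-D3(BJ)/def2-SVP in the gas phase. Counted from the complex of the two partners the barrier in electronic energy at B3LYP-D3(BJ)/def2-SVP in the gas phase is 10.7 kcal/mol higher than counted from the separated molecules. Keep basis-set superposition in mind: with a double-zeta basis, partners that sit close use each other's basis functions, so the complex and the saddle point both come out a few kcal/mol too low relative to the separated molecules.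

Now to where the step leads. The step has a reaction energy in electronic energy between the separate, relaxed molecules of the two sides at ωB97M-V/def2-TZVP//B3LYP-D3(BJ)/def2-SVP in the gas phase that comes to -31.8 kcal/mol. The blind forecast of -17.0 kcal/mol for the reaction energy in electronic energy between the separate, relaxed molecules of the two sides at ωB97M-V/def2-TZVP//B3LYP-D3(BJ)/def2-SVP in the gas phase lies 14.8 kcal/mol over the calculated value. The path shows a reaction energy in electronic energy between the minima at the two ends of the path at ωB97M-V/def2-TZVP//B3LYP-D3(BJ)/def2-SVP in the gas phase that comes to -24.0 kcal/mol. Its end points also carry a reaction energy in electronic energy between the minima at the two ends of the path at B3LYP-D3(BJ)/def2-SVP in the gas phase that comes to -16.8 kcal/mol.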